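Could you walk me through this step, atom by atom, starting from what sits around the atoms that react?

Gladly, and we can read all of it from the drawing: `CC(C)(C)c1ccc[n:3]c1.[CH2:4]1[O:1][O:7]1>>CC(C)(C)c1ccc[n+:3]([O-:1])c1.[CH2:4]=[O:7]`. N3 is a ring nitrogen, flanked by two ring carbons that each carry a hydrogen. The tert-butyl group stands on the ring carbon next along from one of those two. O1 and O7 are joined to each other, and each is also joined to C4, which carries two hydrogens.

As drawn, from left to right, this step is an oxidation of a pyridine at nitrogen to its N-oxide by a dioxirane.

On the left stand two neutral molecules: the pyridine, with its six-membered ring, and the dioxirane, a three-membered ring made of C4, O1 and O7. On the right stand two molecules as well. One is the pyridine N-oxide, where N3 bears a formal positive charge and O1, bonded to N3 alone, bears a formal negative charge. The other is formaldehyde, built from C4 and O7. Let us take the bonds in turn. N3-O1 forms, and it is the one new bond between the two molecules. O1-O7 breaks, and O1-C4 breaks as well, so O1 passes from the dioxirane to N3 and the three-membered ring is gone. O7-C4 rises to a double bond, and that carbon-oxygen double bond is the carbonyl group of formaldehyde.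

Each reaction energy is taken between the separate, relaxed molecules of the two sides; the geometries come from B3LYP-D3(BJ)/def2-SVP and stay the same at both levels; electronic energies in the gas phase are used throughout. For this step the calculation gives a reaction energy of -34.3 kcal/mol at B3LYP/def2-SVP and of -35.2 kcal/mol at B3LYP-D3(BJ)/def2-SVP, a shift of -0.9 kcal/mol. Over 36 counted steps of this class, the same change of level shifts the reaction energy by -0.7 kcal/mol in the median, by -1.3 kcal/mol to -0.3 kcal/mol in eight of ten; this step, not one of those counted, lies inside that span. Given a further step of the class, the class's rule gives that step's reaction energy at B3LYP-D3(BJ)/def2-SVP as the one at B3LYP/def2-SVP less 0.7 kcal/mol, give or take 0.6 kcal/mol, as far as that span reaches from the median; it is the shift's spread that the margin measures: how near either level comes to the true value is another matter; the margin, 0.6 kcal/mol, is more than half of the median's 0.7 kcal/mol: the rule tells which way the reaction energy shifts rather than by how much. For this step the rule yields -34.3 kcal/mol less 0.7 kcal/mol, that is -35.0 kcal/mol, where B3LYP-D3(BJ)/def2-SVP gives -35.2 kcal/mol; the difference, 0.2 kcal/mol, is inside the margin; taken over unchanged, the value at B3LYP/def2-SVP would lie 0.9 kcal/mol from the one at B3LYP-D3(BJ)/def2-SVP. This step's reaction energy is better taken from ωB97M-V/def2-TZVP, which on the same geometries gives -28.2 kcal/mol.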